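Two alkyl groups and a methoxymethyl group stand next to the reacting atoms in `CC[C:2](C)=[N+:4]=[N-:8].COC[C:9]#[CH:5]>>CC[C@@:2]1(C)[N:4]=[N:8][C:9](COC)=[CH:5]1`. As drawn, from left to right, this step is a 1,3-dipolar cycloaddition of a diazo compound to an alkyne. In the diazo compound `CC[C:2](C)=[N+:4]=[N-:8]`, C2 carries a methyl group and an ethyl group and is drawn with a double bond to N4, and N4 has a double bond to the terminal atom N8. N4 bears a formal positive charge and N8 a formal negative charge. In the alkyne `[CH:5]#[C:9]COC`, a triple bond joins C5 and C9. C5 is the terminal carbon and bears one hydrogen. C9 is the internal carbon and bears the methoxymethyl group, a methylene carbon linked through oxygen to a methyl group. The ether oxygen is one atom removed from C9 and stands outside the set of reacting atoms. Two bonds form between the molecules: C2-C5 joins the disubstituted carbon of the diazo compound to the terminal alkyne carbon, and N8-C9 joins the terminal nitrogen to the internal alkyne carbon. C2-N4 drops to a single bond, and C5-C9 drops to a double bond. At the saddle point, C2, N4, N8, C9 and C5 form a ring of five atoms. The product `CC[C@:2]1(C)[CH:5]=[C:9](COC)[N:8]=[N:4]1` is neutral at every atom and contains a new ring of five atoms, closed by the two new bonds. C2 now bears the methyl group, the ethyl group, N4 and C5, and is a stereocentre. C9 bears the methoxymethyl group and N8, and C5 bears its hydrogen and C2. Counted from the separated molecules: electronic energies, gas phase, geometries from B3LYP-D3(BJ)/def2-SVP throughout. 10.9 kcal/mol at M06-2X/def2-TZVP, 9.3 kcal/mol at ωB97M-V/def2-TZVP: this step's barrier moves by -1.6 kcal/mol between the two. Its class, 226 steps computed alike, has a median of -1.9 kcal/mol for that change, with eight of ten from -2.4 kcal/mol to -1.4 kcal/mol: this step lies inside that span. A next step of this class computed alike: its barrier at M06-2X/def2-TZVP plus the class's median, give or take 0.5 kcal/mol, is what to expect at ωB97M-V/def2-TZVP: it held in eight of ten or more of these steps. For this step the sum is 9.0 kcal/mol and the barrier at ωB97M-V/def2-TZVP 9.3 kcal/mol: 0.3 kcal/mol apart, within the allowance.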